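Question: what does the step `C[C:7](=O)[N+:4](N)([O-:3])[CH2:6]C>>C[C:7](=O)[N:4](N)[O:3][CH2:6]C` do to its atoms, and how high is its barrier?

C6-O3 has to be made and C6-N4 has to be broken. The bonds that change in this step: a carbon-oxygen bond forms and a carbon-nitrogen bond breaks; the members of its class, steps that start from one molecule, drawn from a public data set and recomputed here, share this pattern. The class takes in which changing bonds share an atom and leaves out all else in a structure; in size the members go up to 10 non-hydrogen atoms.

The reactant is a neutral molecule with two formal charges on neighbouring atoms. N4 bears the positive charge and four substituents: O3, which bears the negative charge; an amino group; C7; and C6. C7 is the carbonyl carbon of an acetyl group, with a doubly bonded oxygen and a methyl group. C6 is the methylene end of an ethyl group, with two hydrogens and a methyl group. O3 has N4 as its one bonded partner. The two bonds that change share C6, and the atoms at their other ends, O3 and N4, are bonded to each other. The ethyl group stands on nitrogen in the reactant and on oxygen in the product. What is new in the product is the C6-O3 bond: O3 links N4 to the ethyl group as an ethoxy substituent and bears no formal charge, and N4 bears three substituents and no formal charge.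

Barriers from the minimum at the reactant end of the path, in electronic energy, in the gas phase, on geometries optimised at B3LYP-D3(BJ)/def2-SVP. Between B3LYP-D3(BJ)/def2-SVP and ωB97M-V/def2-TZVP this step's barrier moves by +1.0 kcal/mol: from 52.0 kcal/mol to 53.0 kcal/mol. For that change the class's median is +0.6 kcal/mol over 145 steps computed alike; eight of ten lie between -2.4 kcal/mol and +2.8 kcal/mol; this step lies inside that span. The class's median move, +0.6 kcal/mol, is smaller than the allowance, so it is the allowance that counts; what carries over to a next step computed alike is the barrier at B3LYP-D3(BJ)/def2-SVP plus the class's median, with an allowance of 3.0 kcal/mol, as an estimate of the barrier at ωB97M-V/def2-TZVP: eight of ten or more of the counted steps lay inside. With nothing added this step's barriers at B3LYP-D3(BJ)/def2-SVP and at ωB97M-V/def2-TZVP lie 1.0 kcal/mol apart; with the median added the sum reads 52.6 kcal/mol and misses by 0.4 kcal/mol: within the allowance. This step belongs to the 145 steps counted.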